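`O=C(O)O[C:3](O)=[O:7].C=[CH2:5]>>C=[CH:5][C:3](O)(OC(=O)O)[OH:7]`

As drawn, an alkene of two carbons meets an anhydride of two carbonic acid units joined through one oxygen. Two bonds form, C3-C5 and O7-H5, and one breaks, C5-H5. The product carries a vinyl group and two hydroxyl groups on one carbon.

To name the molecules, partner A is `C=[CH2:5]`, which bears C5 and H5, and partner B is `O=C(O)O[C:3](=[O:7])O`, which bears C3 and O7. In the calculation, at the reactant end of the path the two partners lie side by side in one complex.

Reactant end of the path, transition state, product end: in that order, the named atoms' IAO charges, at B3LYP-D3(BJ)/def2-SVP, in e: C5 -0.28, -0.37, -0.18; H5 0.14, 0.34, 0.36; O7 -0.41, -0.57, -0.48; C3 0.67, 0.67, 0.58.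

O7 is the carbonyl oxygen of one carboxyl group of partner B, drawn with a double bond to C3, and the largest shift toward negative charge among the named atoms on the way to the transition state is O7's: 0.16 e. H5 is one of the hydrogens on the alkene carbon C5, and the largest shift toward positive charge among the named atoms on the way to the transition state is H5's: 0.20 e.

Again reactant end, transition state, product end of the path: the Wiberg orders (IAO basis, at B3LYP-D3(BJ)/def2-SVP) of the bonds that change: C3-C5 0.00, 0.43, 0.96; O7-H5 0.00, 0.28, 0.85; C5-H5 0.95, 0.37, 0.00; C3-O7 1.82, 1.28, 1.03.

The reacting atoms C5, H5, O7 and C3 close a ring of four atoms at the transition state. Within that ring, of the bonds that form or break, C5-H5, which breaks, has come furthest at the transition state, 61% of its change in bond order, and O7-H5, which forms, least, 33%.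

Both molecules change shape on the way to the ring of C5, H5, O7 and C3: to reach its shape at the transition state partner A needs 28.8 kcal/mol of electronic energy and partner B 22.9 kcal/mol at B3LYP-D3(BJ)/def2-SVP in the gas phase: the larger part of the distortion is partner A's. Beside this distortion the calculation finds an electronic interaction energy of 19.4 kcal/mol between the two distorted partners at the transition state at B3LYP-D3(BJ)/def2-SVP in the gas phase.

Added up over the changing bonds that end at one atom, the Wiberg orders at the reactant end of the path, at the transition state and at the product end come to: O7 (O7-H5 and C3-O7): 1.82, 1.56, 1.88, lowest at the transition state; H5 (O7-H5 and C5-H5): 0.95, 0.65, 0.85, lowest at the transition state.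

For the transfer of H5 and the joining of C5 to C3 in the same step, the computed result is a barrier in electronic energy above the separated molecules at ωB97M-V/def2-TZVP//B3LYP-D3(BJ)/def2-SVP in the gas phase that comes to 73.7 kcal/mol.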